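Notes to self on one step, drawn as `C/C(c1ccco1)=[C:5]1/[CH2:1][C:2](=O)[O:3]1>>CC(c1ccco1)=[C:5]=[CH2:1].O=[C:2]=[O:3]`.

The forecaster's first thought on seeing the structures: this four-membered lactone ring should come apart into two stable pieces, carbon dioxide and an allene. The step drawn here, read from left to right, is a loss of carbon dioxide from a 4-alkylidene beta-lactone to an allene.

Before any number, here is what the drawing itself gives. The ring holds four atoms: C1, C2, O3 and C5. C2 is the carbonyl carbon and C1 is the ring methylene. C5 carries the exocyclic double bond to the carbon bearing the methyl group and the furyl ring. That carbon keeps both of its groups on the product side. Two bonds break, C1-C2 and O3-C5. C1-C5 rises to a double bond, so C5 becomes the central carbon of the allene and C1 its terminal methylene. C2-O3 rises to a double bond as well, and C2 and O3 leave with the carbonyl oxygen as carbon dioxide.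

Now the forecaster's line of thought, kept short. The forecaster reasoned that the groups at C5 would steer the way the two bonds stretch. It argued that a stretching O3-C5 bond would leave partial positive charge on C5, and mistakenly took that charge to spread into the furan ring, though the emptying orbital on C5 lies at right angles to the alkene π bond and is not conjugated with the furan. The forecaster expected the fragment at C2 and O3 to take up the negative charge. On that picture O3-C5 should be somewhat longer than C1-C2 at the transition state. C1-C2 should stay close behind, because the orbital at C1 would already be turning toward C5 to build the second allene double bond. The forecaster guessed a length for each of the two bonds along these lines.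

For the barrier, the forecaster thought lactone fragmentations of this type would be demanding but feasible. It mistakenly placed the furyl ring on the developing cationic centre instead of on the neighbouring alkene carbon, and so reasoned that this ring would ease that demand relative to an unsubstituted lactone. The forecaster guessed one figure for the barrier from those two thoughts. For the look of the transition state, the forecaster judged that both bonds would be stretched by a like amount beyond their normal lengths. The forecaster concluded that the transition state would stand roughly midway along the path, and it called that central.

Now the calculation, bond by bond, beginning with the ring itself. The ring as drawn has C1-C2 measuring 1.53 Å at the reactant end of the path, next to O3-C5 measuring 1.41 Å.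

Moving on to the saddle point, the carbon-carbon bond comes up for inspection. The saddle point shows C1-C2 measuring 1.80 Å at the transition state. The forecast of 1.95 Å for C1-C2 was 0.15 Å too long, which counts as a hit.

The carbon-oxygen bond is the other one to check. The optimised structure has O3-C5 measuring 2.16 Å. The forecast of 2.05 Å for O3-C5 was 0.11 Å too short, which counts as a hit. Still, the two bonds are stretched less evenly than the forecaster guessed, with O3-C5 lengthened more than C1-C2.

Lengths alone leave open how the electrons have shifted, so bond orders are the next thing to write down. By bond order is meant the Wiberg bond order in the IAO basis, by charge the IAO charge, at B3LYP-D3(BJ)/def2-SVP. The two breaking bonds appear as C1-C2 with a bond order of 0.54 at the transition state and O3-C5 with a bond order of 0.19. The two bonds that end up double appear as C1-C5 with a bond order of 1.33 and C2-O3 with a bond order of 1.48.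

How far has each breaking bond come? C1-C2 has made 43% of its change in bond order, and O3-C5 has made 80% of its change in bond order. On average the two breaking bonds stand at 62% of their change in bond order. On the look of the saddle point: the blind forecast that the transition state would be central does not hold: the saddle point is late. The path has a single stage, and along the path C1-C2 lags behind O3-C5.

Where does the charge sit on the atoms of the breaking carbon-oxygen bond? In the ring as drawn the calculation places -0.33 e on O3 at the reactant end of the path and 0.19 e on C5. At the saddle point those same two atoms carry -0.52 e on O3 at the transition state and 0.22 e on C5.

Energies come last, and the convention needs writing down first. Unless something else is named, an energy here is a free energy (harmonic, 1 M) at ωB97M-V/def2-TZVP on geometries from B3LYP-D3(BJ)/def2-SVP in the gas phase, and a barrier is counted from the reactant at its lowest located minimum. The two sides of the step are linked by a reaction energy in free energy (harmonic, 1 M) between the separate, relaxed molecules of the two sides at ωB97M-V/def2-TZVP//B3LYP-D3(BJ)/def2-SVP in the gas phase that comes to -8.6 kcal/mol.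

How high is the climb to the saddle point? The computed path has a barrier of 48.9 kcal/mol in free energy (harmonic, 1 M) above the reactant at its lowest located minimum at ωB97M-V/def2-TZVP//B3LYP-D3(BJ)/def2-SVP in the gas phase. The blind forecast of 31.0 kcal/mol for the barrier in free energy (harmonic, 1 M) above the reactant at its lowest located minimum at ωB97M-V/def2-TZVP//B3LYP-D3(BJ)/def2-SVP in the gas phase was 17.9 kcal/mol too low.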